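The ethyl member is drawn as `CC[N-:7]/[N+:5](C)=[N:9]/C.CO[C:8]#[CH:1]>>CC[N:7]1[N:5](C)[N:9](C)[CH:1]=[C:8]1OC`. The three-nitrogen chain carries a methyl group on N5 and another on N9, with the ethyl group on N7; the alkyne `[CH:1]#[C:8]OC` has its methoxy group on C8 and a hydrogen on C1. The trifluoroacetyl member, `C/[N:9]=[N+:5](\C)[N-:7]C(=O)C(F)(F)F.CO[C:8]#[CH:1]>>CO[C:8]1=[CH:1][N:9](C)[N:5](C)[N:7]1C(=O)C(F)(F)F`, keeps all of this and replaces the ethyl group on N7 by a trifluoroacetyl group. The change sits directly on a reacting atom: N7 forms the new bond to C8, N9 forms the new bond to C1, and a ring of five atoms closes.

From these structures the forecaster reasoned that the filled pi orbital of the alkyne would interact with the empty orbital of the chain. A group that lowers that empty orbital should then pull the barrier down. The ethyl group was expected to offer no electronic help. The trifluoroacetyl group should lower the orbital through conjugation and strong withdrawal. The forecaster judged that this group would also give up some delocalization of the charge on N7 as the new bond formed. The forecaster concluded that the orbital advantage would outweigh this loss and that the trifluoroacetyl member would have the lower barrier; it also guessed the size of the gap.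

Barriers are counted from the separated molecules; unless something else is named they are given in electronic energy, in the gas phase, at ωB97M-V/def2-TZVP//B3LYP-D3(BJ)/def2-SVP. On the direction of the substituent effect, the blind forecast that the trifluoroacetyl member would have the lower barrier holds: the barrier in electronic energy above the separated molecules at ωB97M-V/def2-TZVP//B3LYP-D3(BJ)/def2-SVP in the gas phase for the trifluoroacetyl member, 11.6 kcal/mol, is lower than that for the ethyl member, 19.0 kcal/mol. The blind forecast of 3.0 kcal/mol for the gap by which the trifluoroacetyl member would lie below the other, both barriers taken in electronic energy above the separated molecules at ωB97M-V/def2-TZVP//B3LYP-D3(BJ)/def2-SVP in the gas phase, came out 4.4 kcal/mol too small. In the calculation, the barrier in electronic energy above the separated molecules at ωB97M-V/def2-TZVP//B3LYP-D3(BJ)/def2-SVP in the gas phase of the ethyl member lies 7.4 kcal/mol above that of the trifluoroacetyl member.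

What do the two transition states look like? Bond orders are Wiberg bond orders in the IAO basis, at B3LYP-D3(BJ)/def2-SVP. The varied group stands on N7. The bond to look at next is N7-C8. The share of its change in bond order that N7-C8 has made at the transition state of the ethyl member, 29%, is larger than that at the transition state of the trifluoroacetyl member, 21%. The other new bond, N9-C1, lies at the other end of the chain from the varied group. For that bond and for the mean of the two, the two members are about the same in the mean share of their change in bond order that the two forming bonds have made and the share of its change in bond order that N9-C1 has made, all at the transition state. Within the ethyl member, at the transition state of the ethyl member, N9-C1 and N7-C8 are about equally far along. How evenly the two bonds change in each member is given by the synchronicity: the synchronicity at the transition state of the trifluoroacetyl member, 0.75, is smaller than that at the transition state of the ethyl member, 0.96. Along the path, the transition state is early in both members. Where the step ends, the reaction energy in electronic energy between the separate, relaxed molecules of the two sides at ωB97M-V/def2-TZVP//B3LYP-D3(BJ)/def2-SVP in the gas phase for the trifluoroacetyl member, -66.9 kcal/mol, is lower than that for the ethyl member, -63.3 kcal/mol. A second pair of barriers remains: the barrier in electronic energy above the separated molecules at B3LYP-D3(BJ)/def2-SVP in the gas phase for the trifluoroacetyl member, 3.6 kcal/mol, is lower than that for the ethyl member, 13.5 kcal/mol.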